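How high is the barrier for `c1ccc(cc1)[C@@H](N1C[N:3](CSC1=S)CCC)C.O=C([CH2:9][Cl:1])NC>>CCC[N@@+:3]1([CH2:9]C(=O)NC)CSC(=S)N([C@@H](C)c2ccccc2)C1.[Cl-:1]`? The drawing shows a substitution of halide by a tertiary amine.

Structures: the substrate has a six-membered ring made of two nitrogens, one sulfur and three carbons. One ring carbon carries the doubly bonded exocyclic sulfur. N3 is the ring nitrogen with the propyl chain, and its other two neighbours are ring methylene groups. The other ring nitrogen bears a carbon with a methyl and a phenyl group. In the chloroacetamide, C9 is a methylene carbon between Cl1 and the amide carbonyl carbon.

Bonds to track: N3-C9 forms and C9-Cl1 breaks. In the product N3 has four carbon neighbours and a formal positive charge, and Cl1 is chloride.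

Open points: how long are those two bonds at the saddle point? The saddle point has 2.00 Å for N3-C9 and 2.39 Å for C9-Cl1 at the saddle point. For comparison, the computation gives C9-Cl1 at 1.79 Å at the path's start and N3-C9 measuring 1.50 Å in the path's last minimum.

How straight is the line through N3, C9 and Cl1? The computed structure has an angle N3-C9-Cl1 of 163° at the transition state.

What bond orders go with those lengths? Note for later: bond orders (Wiberg) and charges were taken from GFN2-xTB. The transition state has an N3-C9 bond order of 0.37 at the transition state and a C9-Cl1 bond order of 0.49.

Which partner gives electrons? In the calculation, the substrate has given up charge at the saddle point, and the chloroacetamide has taken up charge at the transition state.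

Now the energy. Behind energies and coordinates stands OrbMol v2, a neural network potential. For the number below, barriers count from the two partners' complex, in gas-phase free energy (Grimme's treatment of low modes, at 298 K and 1 atm), if nothing else is said. In the calculation this step has a barrier that comes to 35.8 kcal/mol. The path was followed from one starting conformer. The potential imitates ωB97M-V/def2-TZVPD.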